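Which bonds have to be made and broken in `CC(=O)N(C)[C:8](=[CH2:4])[CH-:5][N+:2]#[C:9]C>>CC(=O)N(C)[C:8]1=[CH:5][N:2]=[C:9](C)[CH2:4]1`?

As drawn, from left to right, this step is a 1,5-electrocyclisation of a C-vinyl nitrile ylide.

C9-C4 is the one new bond on the product side. No pair of atoms loses its link as drawn; what changes elsewhere is the drawn bond type. C9-N2 is a triple bond in the reactant and a double bond in the product. C8-C4 drops to a single bond, and C5-C8 rises to a double bond.

What is the molecule on the left? It is an open chain that bears two formal charges, a negative one on C5 and a positive one on N2. Read along the chain, C4, C8, C5, N2 and C9 are five atoms in a row, and the new bond joins the two ends of that row.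

What is the molecule on the right? It is a neutral five-membered ring holding one nitrogen atom. C4 is the ring atom that stands in no double bond.

What sits at the reacting atoms? C9 carries a methyl group. C8 carries an amide nitrogen outside the ring, and that nitrogen bears a methyl group and an acetyl group. C4 carries two hydrogens and C5 carries one.

All energies are electronic energies in the gas phase; each reaction energy is taken between the reactant and the product, each at its lowest located minimum; the geometries come from B3LYP-D3(BJ)/def2-SVP and stay the same at both levels.

From M06-2X/def2-TZVP to ωB97M-V/def2-TZVP this step's reaction energy goes from -49.5 kcal/mol to -52.1 kcal/mol: a shift of -2.6 kcal/mol.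

In this class, with 99 steps counted, the median shift is -3.9 kcal/mol and eight of ten fall between -4.2 kcal/mol and -3.2 kcal/mol; this step is among those counted and lies over that span.

For a further step of this class, take 3.9 kcal/mol off the value at M06-2X/def2-TZVP, and the result estimates its reaction energy at ωB97M-V/def2-TZVP, allowing 0.7 kcal/mol, that span's farthest reach from its median; the margin is on the shift between the two levels alone, not on how accurate either level is.

This step by the rule: -49.5 kcal/mol less 3.9 kcal/mol comes to -53.4 kcal/mol; the value computed at ωB97M-V/def2-TZVP is -52.1 kcal/mol, 1.3 kcal/mol away, outside the margin.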